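`C[n:5]1[n:7][c:8](-c2cccc(F)c2)[o:9][c:3]1=O`

A methyl group sits on N5 and a meta-fluorophenyl group sits on C8 in the reaction `C[n:5]1[n:7][c:8](-c2cccc(F)c2)[o:9][c:3]1=O>>C[N-:5][N+:7]#[C:8]c1cccc(F)c1.O=[C:3]=[O:9]`. The step drawn here, read from left to right, is a loss of carbon dioxide from a 1,3,4-oxadiazol-2(3H)-one to a nitrile imine. The reactant `C[n:5]1[n:7][c:8](-c2cccc(F)c2)[o:9][c:3]1=O` holds a five-membered ring that runs N5, N7, C8, O9, C3 and closes back onto N5, so the ring contains two adjacent nitrogen atoms, one oxygen atom and two carbon atoms. C3 stands between N5 and O9 and carries an exocyclic carbonyl oxygen. C8 stands between N7 and O9, and its third neighbour is the ipso carbon of the fluorophenyl group. N5 is bonded to N7, to C3 and to the methyl carbon. The fluorine lies on the six-membered ring of that group, meta to the ipso carbon, and neither substituent holds a bond that changes in this step. Two ring bonds are lost: C8-O9 breaks and N5-C3 breaks. These two bonds lie on opposite sides of the ring, so they divide it into one fragment of N5, N7 and C8 and a second of C3, O9 and the carbonyl oxygen. No new bond joins atoms that were unbonded in the reactant. In the second fragment, C3-O9 rises to a double bond, which gives carbon dioxide, `O=C=O`. In the first fragment, `C[N-:5][N+:7]#[C:8]c1cccc(F)c1`, C8-N7 rises to a triple bond, N7 bears a formal positive charge, and N5 bears a formal negative charge beside its methyl group. N7-N5 is drawn as a single bond on both sides of the arrow. Counted from the reactant at its lowest located minimum: electronic energies, gas phase, geometries from B3LYP-D3(BJ)/def2-SVP throughout. 0.0 kcal/mol: by so much this step's barrier moves from B3LYP/def2-SVP, 55.3 kcal/mol, to B3LYP-D3(BJ)/def2-SVP, 55.3 kcal/mol. Of its class 82 steps are computed alike: for them that move has a median of +0.1 kcal/mol, and eight of ten lie between -0.2 kcal/mol and +0.2 kcal/mol: this step lies inside that span. A small median move, +0.1 kcal/mol: what counts on a next step of this class computed alike is the allowance, 0.3 kcal/mol around the barrier at B3LYP/def2-SVP with the median added: it held in eight of ten or more of these steps. This step's own sum, 55.4 kcal/mol, misses its barrier at B3LYP-D3(BJ)/def2-SVP by 0.1 kcal/mol: within the allowance; with nothing added the two barriers lie 0.0 kcal/mol apart; this step is itself among the 82 steps counted.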